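Two bonds have to break in `O=[c:4]1[o:6][c:2](-c2cccc(Cc3ccccc3)c2)[n:8][s:5]1>>O=[C:4]=[O:6].c1ccc(Cc2cccc([C:2]#[N+:8][S-:5])c2)cc1`: C2-O6 and S5-C4. The step drawn here, read from left to right, is a loss of carbon dioxide from a 1,3,4-oxathiazol-2-one to a nitrile sulfide. No bond has to be made between atoms that start apart. The reactant is a five-membered ring of S5, C4, O6, C2 and N8, joined in that order, with N8 bonded back to S5. C4 stands between S5 and O6 and carries a carbonyl oxygen outside the ring; that oxygen has no label. C2 stands between O6 and N8 and holds the one substituent on the ring, a phenyl ring. That phenyl ring bears a benzyl group at the position meta to C2, so a methylene carbon links it to a second, unsubstituted phenyl ring. N8 and S5 bear nothing beyond their ring neighbours, and no atom of the reactant is drawn with a formal charge. Breaking C2-O6 and S5-C4 opens the ring at two places and splits it into two fragments: one holds C4, O6 and the carbonyl oxygen, the other holds C2, N8 and S5 with the phenyl ring still on C2. On the carbon dioxide side, C4-O6 rises to a double bond, and C4 now has a double bond to each of its two oxygens. On the nitrile sulfide side, C2-N8 is drawn as a triple bond, N8 carries a formal positive charge, and S5 is a terminal atom with a formal negative charge, bonded to N8 alone. Barriers from the reactant at its lowest located minimum, in electronic energy, in the gas phase, on geometries optimised at B3LYP-D3(BJ)/def2-SVP. Between B3LYP-D3(BJ)/def2-SVP and B3LYP-D3(BJ)/def2-TZVP this step's barrier moves by -0.7 kcal/mol: from 33.5 kcal/mol to 32.8 kcal/mol. Its class, 170 steps computed alike, has a median of -0.6 kcal/mol for that change, with eight of ten from -1.0 kcal/mol to -0.3 kcal/mol: this step lies inside that span. What to allow for on a next step of this class computed alike: 0.4 kcal/mol around the barrier at B3LYP-D3(BJ)/def2-SVP with the class's median added, as in eight of ten or more of these steps. For this step the sum is 32.9 kcal/mol and the barrier at B3LYP-D3(BJ)/def2-TZVP 32.8 kcal/mol: 0.1 kcal/mol apart, within the allowance; without the median added the miss is 0.7 kcal/mol; this step is one of the 170 steps counted. On the same geometries the more reliable ωB97M-V/def2-TZVP gives this step a barrier of 41.0 kcal/mol.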